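Bonds to make and break in `[H]/[N:5]=[CH:3]/[C:9](=C)[C:8](N)=O>>C=[C:9]=[CH:3][NH:5][C:8](N)=O`: C8-N5 has to form and C8-C9 has to break. Steps of two public data sets, computed anew, with the same pattern of forming, breaking and order-changing bonds between the same elements make up its class.

Reading the left side, N5 is an imine nitrogen carrying one hydrogen and joined by a double bond to C3. C3 carries one hydrogen and has a single bond to C9. C9 is an alkene carbon: it has a double bond to a terminal methylene end, and its remaining bond goes to C8. C8 is the carbon of a primary amide, with the carbonyl oxygen and an amino group on it. Along the chain N5, C3, C9, C8, the nitrogen stands three bonds away from the amide carbon. Both sides of the step are neutral, open-chain molecules with no formal charges.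

The carbonyl unit has to pass from C9 to N5 as a whole, and C8 keeps its oxygen and its amino group. Two further bonds change with it: C9-C3 rises to a double bond and C3-N5 drops to a single bond. The double bond from C9 to the methylene end stays, and each hydrogen stays on the atom that carried it on the left side. At the saddle point, the reacting atoms C8, C9, C3 and N5 form a ring of four atoms.

The product `C=[C:9]=[CH:3][NH:5][C:8](N)=O` is an allene and a urea at once: C9 now bears two double bonds, one to C3 and one to the methylene end, and N5 bears C8, C3 and its hydrogen.

Barriers from the minimum at the reactant end of the path, in electronic energy, in the gas phase, on geometries optimised at B3LYP-D3(BJ)/def2-SVP. At B3LYP/def2-SVP this step's barrier is 71.3 kcal/mol, at B3LYP-D3(BJ)/def2-SVP 71.8 kcal/mol: a move by +0.5 kcal/mol. Its class, 282 steps computed alike, has a median of -0.1 kcal/mol for that change, with eight of ten from -0.8 kcal/mol to +0.5 kcal/mol: this step lies at the upper edge of that span. The class's median move, -0.1 kcal/mol, is small: what counts on a next step of this class computed alike is the allowance: the barrier at B3LYP/def2-SVP with the median added came within 0.7 kcal/mol of the barrier at B3LYP-D3(BJ)/def2-SVP in eight of ten or more of these steps. For this step the sum is 71.2 kcal/mol and the barrier at B3LYP-D3(BJ)/def2-SVP 71.8 kcal/mol: 0.6 kcal/mol apart, within the allowance; with nothing added the two barriers lie 0.5 kcal/mol apart; this step is itself among the 282 steps counted.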